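Two bonds define the step `N#Cc1ccc([C@@H:8]([C:9]#[CH:3])[O:5][CH:7]=[CH2:1])cc1>>N#Cc1ccc([CH:8]=[C:9]=[CH:3][CH2:1][CH:7]=[O:5])cc1`: C1-C3 has to be made and O5-C8 has to be broken. Read from C1, the reactant `[CH:3]#[C:9][C@@H:8]([O:5][CH:7]=[CH2:1])c1ccc(C#N)cc1` is a single chain. C1 is the methylene end of a carbon-carbon double bond to C7, C7 is bonded to O5, O5 to C8, C8 to C9, and C9 is joined by a triple bond to C3, a terminal carbon with one hydrogen. C8 is a stereocentre, and besides O5 and C9 it carries one hydrogen and an aryl ring with a cyano group at the para position. The two carbons that must join, C1 and C3, are the two ends of this chain, and O5-C8 is the middle one of its five bonds.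

The remaining changes can be worked out by walking outward from that broken bond. O5 stays on C7 alone, and C7-O5 rises to a double bond, which makes the aldehyde group. C1-C7 drops to a single bond, and C1 remains a methylene carbon, now standing between C7 and C3. On the other side, C8-C9 rises to a double bond and C9-C3 drops from a triple to a double bond, so C8, C9 and C3 make up the allene of `N#Cc1ccc(C=C=CCC=O)cc1`. No atom enters or leaves, and the aryl ring and the cyano group have no part in these bond changes. All six changes belong to the same step, and at its saddle point the reacting atoms form a ring of six atoms. How high does that saddle point lie?

No structure was relaxed in a solvent: each number there rests on single points at the gas-phase geometries and is set against the gas phase; energies are electronic, at B3LYP-D3(BJ)/def2-SVP, the barrier counted from the minimum at the reactant end of the path; 0.5 kcal/mol or less counts as about the same. For this rearrangement the calculation finds a barrier of 22.8 kcal/mol in the gas phase. Acetonitrile lowers the barrier by 0.6 kcal/mol in the conductor-like model and lowers it by 0.9 kcal/mol in SMD. Toluene lowers the barrier by 0.3 kcal/mol in the conductor-like model and lowers it by 0.9 kcal/mol in SMD: the first counts as about the same as in the gas phase. Between the two solvents in the conductor-like model the barrier differs by 0.3 kcal/mol, which counts as about the same. In the product, C8 carries the aryl ring and one hydrogen, and C3 carries C1 and one hydrogen. By charge is meant the IAO charge. The labelled atoms are, as drawn, C1 and C7 of the carbon-carbon double bond, O5, C8 with its aryl ring, and C9 and C3 of the triple bond; at them C1-C3 forms, O5-C8 breaks, C7-O5 and C8-C9 rise to double bonds, C1-C7 drops to a single bond and C9-C3 drops from a triple to a double bond. At the transition state the labelled atoms bear about as much charge, signs aside, as at the reactant end of the path. Of every 100 steps computed alike whose labelled atoms bear about as much charge, signs aside, at the transition state, acetonitrile in the conductor-like model lowers the barrier in 51, leaves it about the same in 33 and raises it in 16: this step is one of the 51 with the lower barrier; in SMD acetonitrile lowers this step's barrier.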